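`Fc1ccc([C:9]#[N+:1][O-:8])cc1.C[C:4]#[CH:5]`

Start with the ring of five atoms in which the bonds change, C9, N1, O8, C4 and C5, and with the step as you see it drawn: `Fc1ccc([C:9]#[N+:1][O-:8])cc1.C[C:4]#[CH:5]>>C[c:4]1[o:8][n:1][c:9](-c2ccc(F)cc2)[cH:5]1`. The step drawn here, read from left to right, is a 1,3-dipolar cycloaddition of a nitrile oxide to an alkyne.

What do you have on the left? The nitrile oxide `[O-:8][N+:1]#[C:9]c1ccc(F)cc1` has a chain of three atoms, C9, N1 and O8, with a formal plus charge on N1 and a formal minus charge on O8. Its partner `[CH:5]#[C:4]C` is propyne, with the triple bond between C4 and C5. And what sits at these reacting atoms? C9 carries a phenyl ring with a fluorine para to it, C4 carries a methyl group, and C5 carries a hydrogen.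

What stands on the right? One neutral molecule, `C[c:4]1[cH:5][c:9](-c2ccc(F)cc2)[n:1][o:8]1`, an isoxazole. Which bonds are new? Two: C9-C5 forms, joining the aryl-bearing carbon to the hydrogen-bearing alkyne carbon, and O8-C4 forms, joining the oxygen to the methyl-bearing alkyne carbon. What is gone? The two triple bonds and the two formal charges: written with localised bonds, the ring has a double bond at C9-N1 and another at C5-C4.

A single level serves throughout, B3LYP-D3(BJ)/def2-SVP in the gas phase, for geometries and harmonic frequencies too; in this class two molecules become one; the two reaction energies told here are taken between the separate, relaxed molecules of the two sides, as the product side's energy less the reactant side's. The correction of this step is +4.9 kcal/mol: its reaction energy is -82.0 kcal/mol in electronic energy and -77.1 kcal/mol with zero-point energy. Zero-point energy is what vibrations hold even at absolute zero; one molecule made from two has more vibrations than the two had together. Over 22,029 computed steps of every class in which two molecules become one (up to 28 non-hydrogen atoms), the correction has a median of +4.5 kcal/mol, and four in five lie between +3.4 kcal/mol and +5.6 kcal/mol; for a step whose class is not counted, that gives: electronic reaction energy plus 4.5 kcal/mol, margin 1.1 kcal/mol. That count is mostly of cycloadditions, though, and a whole class of any kind can lie outside its margin. +4.7 kcal/mol is the median correction of 231 counted steps of this one class; four in five of them lie from +3.9 kcal/mol to +5.1 kcal/mol; this step lies inside that range. The class's rule gives a further step's reaction energy with zero-point energy as its electronic reaction energy plus 4.7 kcal/mol, give or take 0.8 kcal/mol, that range's farthest reach from its median; the margins told here describe the correction's spread, not the reaction energy's accuracy. This step by the coarser rule: -77.5 kcal/mol, against -77.1 kcal/mol from the calculation, a gap of 0.4 kcal/mol, inside that rule's margin of 1.1 kcal/mol. By the class's median, -82.0 kcal/mol plus 4.7 kcal/mol, the estimate for this step is -77.3 kcal/mol: a gap of 0.2 kcal/mol to the computed -77.1 kcal/mol, inside the class's margin of 0.8 kcal/mol; the nearer estimate is the class's.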